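On seeing `N[NH:4][C@H:6](N)[NH:7][CH3:9]>>[H]/[N:7]=[CH:6]/N.N[NH:4][CH3:9]`, the forecaster thought of a methyl carbon handed from one nitrogen to another.

Which bonds have to change? In the reactant C6 carries N4, N7 and a free amino group, and the methyl carbon C9 stands on N7. On the right of the arrow C9 stands on N4, and C6 and N7 are joined by a double bond. So C9-N7 breaks, C9-N4 forms, C6-N4 breaks and C6-N7 rises to a double bond. The reacting atoms N4, C6, N7 and C9 form a ring of four atoms at the transition state.

How hard should such a shift be? The forecaster reasoned that the methyl carbon would need the two nitrogens on opposite sides, as in a substitution at carbon. It argued that a ring of four atoms would force the N7-C9-N4 angle away from a straight line. The forecaster judged that the amino group on C6 and the extra nitrogen on N4 would help only modestly. It concluded that this angle would set the height of the barrier.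

What should the transition state look like? The forecaster pictured C9 roughly midway between the two nitrogens, with C9-N7 stretched. It expected C6-N4 to stretch as well but to lag, since the C6-N7 double bond would develop only once the methyl had left N7. The forecaster reasoned that all the bonds would be partly developed, so the transition state should sit centrally on the path.

What does the climb come to? Unless something else is named, an energy here is an electronic energy at M06-2X/def2-TZVP on geometries from B3LYP-D3(BJ)/def2-SVP in the gas phase, and a barrier is counted from the minimum at the reactant end of the path. The computed path has an 86.8 kcal/mol barrier in electronic energy above the minimum at the reactant end of the path at M06-2X/def2-TZVP//B3LYP-D3(BJ)/def2-SVP in the gas phase. The blind forecast of 62.0 kcal/mol for the barrier in electronic energy above the minimum at the reactant end of the path at M06-2X/def2-TZVP//B3LYP-D3(BJ)/def2-SVP in the gas phase came out 24.8 kcal/mol too low.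

Where does the methyl carbon stand at the top of that climb? Its old bond runs from C9-N7 at 1.45 Å at the reactant end of the path to C9-N7 at 2.23 Å at the transition state. The forecast of 2.10 Å for C9-N7 came out 0.13 Å too short, which counts as a hit. Its new partner shows C9-N4 at 2.02 Å, then C9-N4 at 1.45 Å at the product end of the path.

And the other bond that breaks, the one between C6 and N4? The calculation has C6-N4 at 1.47 Å at the reactant end of the path, then C6-N4 at 1.58 Å at the transition state. The forecast of 1.95 Å for C6-N4 came out 0.37 Å too long.

That leaves the look of the transition state. The bond orders are of Wiberg's kind, in the IAO basis and the charges are IAO charges, at B3LYP-D3(BJ)/def2-SVP. Around the methyl carbon the optimised structure has a bond order of 0.48 for C9-N4 at the transition state and a bond order of 0.44 for C9-N7. Around C6 stand a bond order of 0.76 for C6-N4 and a bond order of 1.19 for C6-N7. The nitrogen that gives up the methyl carbon appears as N7 with a charge of -0.42 e at the reactant end of the path and N7 with a charge of -0.61 e at the transition state. The nitrogen that receives it appears as N4 with a charge of -0.33 e at the reactant end of the path and N4 with a charge of -0.19 e at the transition state. As for progress, C9-N7 stands at 57% of its change in bond order, and C6-N4 stands at 21% of its change in bond order. C9-N4 stands at 46% of its change in bond order. On average the three forming and breaking bonds stand at 42% of their change in bond order, alongside a synchronicity of 0.76 at the transition state. The blind forecast that the transition state would be central holds: the transition state is central.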